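What sits at the reacting atoms? In `C1CC1/[CH:9]=[CH:2]/[CH:1]=[CH2:3]` a cyclopropyl ring is bonded to C9, one end of the diene, and C3 at the other end is a methylene end. In `CC(=O)OC[CH:6]=[O:4]` the aldehyde carbon C6 bears an acetoxymethyl group, and O4 is the carbonyl oxygen. The step as drawn is `C1CC1/[CH:9]=[CH:2]/[CH:1]=[CH2:3].CC(=O)OC[CH:6]=[O:4]>>CC(=O)OC[C@H:6]1[CH2:3][CH:1]=[CH:2][C@@H:9](C2CC2)[O:4]1`. As drawn, from left to right, this step is a hetero-Diels-Alder reaction of a diene with a heterodienophile. Two bonds form, C3-C6 and C9-O4, and the product holds a ring of six atoms. C1-C2 rises to a double bond, while C3-C1, C2-C9 and C6-O4 each drop to a single bond.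

What can be expected from these drawings alone? The forecaster reasoned that the acetoxymethyl group should make C6 a better electrophile than the carbon of a plain alkyl aldehyde. It pictured positive character building along the allylic fragment that ends at C9, and it reasoned that the cyclopropyl ring would stabilize that charge. These features were expected to lower the barrier against an unsubstituted diene and an unactivated aldehyde. For the reaction energy the forecaster reasoned that the sigma bonds gained should outweigh the pi bonds lost, and that the strong carbon-oxygen pi bond should keep the gain smaller than in an all-carbon cycloaddition. Lost conjugation between the diene and the cyclopropyl ring should cost a little more.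

Before any barrier can be trusted, one must ask what it is a barrier of. As a convention, energies are given in electronic energy at ωB97M-V/def2-TZVP//B3LYP-D3(BJ)/def2-SVP in the gas phase and a barrier is counted from the separated molecules, unless something else is named. On that footing the calculation gives a 19.3 kcal/mol barrier in electronic energy above the separated molecules at ωB97M-V/def2-TZVP//B3LYP-D3(BJ)/def2-SVP in the gas phase. The blind forecast of 22.0 kcal/mol for the barrier in electronic energy above the separated molecules at ωB97M-V/def2-TZVP//B3LYP-D3(BJ)/def2-SVP in the gas phase turned out 2.7 kcal/mol too high.

Is bare electronic energy enough? With zero-point energy the calculation finds a 21.6 kcal/mol barrier in electronic energy with zero-point energy above the separated molecules at ωB97M-V/def2-TZVP//B3LYP-D3(BJ)/def2-SVP in the gas phase. The enthalpy of activation is the heat content of the saddle point minus that of the starting molecules, with vibrations and thermal motion included. For enthalpy the answer is a 20.7 kcal/mol barrier in enthalpy above the separated molecules at ωB97M-V/def2-TZVP//B3LYP-D3(BJ)/def2-SVP in the gas phase. And free energy? The saddle point then stands at a 34.9 kcal/mol barrier in free energy (harmonic, 1 atm) above the separated molecules at ωB97M-V/def2-TZVP//B3LYP-D3(BJ)/def2-SVP in the gas phase. The low modes are a choice as well, and that choice gives a 35.9 kcal/mol barrier in free energy (low modes after Grimme, 1 atm) above the separated molecules at ωB97M-V/def2-TZVP//B3LYP-D3(BJ)/def2-SVP in the gas phase. The standard state is a further choice, which gives a 33.0 kcal/mol barrier in free energy (harmonic, 1 M) above the separated molecules at ωB97M-V/def2-TZVP//B3LYP-D3(BJ)/def2-SVP in the gas phase. Both choices at once give a 34.0 kcal/mol barrier in free energy (low modes after Grimme, 1 M) above the separated molecules at ωB97M-V/def2-TZVP//B3LYP-D3(BJ)/def2-SVP in the gas phase.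

All of these count from the separated molecules. Can that zero be taken for granted? The two partners also form a complex at the reactant end of the path, and from that minimum the calculation reports a 21.8 kcal/mol barrier in electronic energy above the complex of the two partners at ωB97M-V/def2-TZVP//B3LYP-D3(BJ)/def2-SVP in the gas phase. The same zero yields a 26.5 kcal/mol barrier in free energy (harmonic, 1 M) above the complex of the two partners at ωB97M-V/def2-TZVP//B3LYP-D3(BJ)/def2-SVP in the gas phase. How far apart do the two zeros lie? Counted from the complex of the two partners the barrier in electronic energy at B3LYP-D3(BJ)/def2-SVP in the gas phase is 5.1 kcal/mol higher than counted from the separated molecules. The depth of the complex is no sharp number here: in a double-zeta basis close partners borrow each other's basis functions, and that lowers both the complex and the transition state by a few kcal/mol against the separated molecules.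

Where does the step lead? The path shows a reaction energy of -19.9 kcal/mol in electronic energy between the minima at the two ends of the path at B3LYP-D3(BJ)/def2-SVP in the gas phase. The step has a reaction energy of -23.4 kcal/mol in electronic energy between the minima at the two ends of the path at ωB97M-V/def2-TZVP//B3LYP-D3(BJ)/def2-SVP in the gas phase. The molecules show a reaction energy of -28.8 kcal/mol in electronic energy between the separate, relaxed molecules of the two sides at ωB97M-V/def2-TZVP//B3LYP-D3(BJ)/def2-SVP in the gas phase. The blind forecast of -20.0 kcal/mol for the reaction energy in electronic energy between the separate, relaxed molecules of the two sides at ωB97M-V/def2-TZVP//B3LYP-D3(BJ)/def2-SVP in the gas phase turned out 8.8 kcal/mol too high.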